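`C[CH:1]=[O:7].[H]/N=[CH:8]\[NH2:3]`

Four bonds have to change hands in this step: C1-H8 forms and O7-H3 forms, while H8-C8 breaks and N3-H3 breaks. The whole event is `C[CH:1]=[O:7].[H]/N=[CH:8]\[NH2:3]>>C[CH2:1][OH:7].N=[C:8]=[NH:3]`. The first partner, `C[CH:1]=[O:7]`, carries a carbon-oxygen double bond between C1 and O7, with a methyl group on C1. The second partner, `[H]/N=[CH:8]\[NH2:3]`, holds both hydrogen atoms that are to move: H8 stands on C8, and H3 stands on the neighbouring nitrogen N3. On the product side C1-O7 drops to a single bond, which gives `C[CH2:1][OH:7]`, and N3-C8 rises to a double bond, which leaves `N=[C:8]=[NH:3]` with two double bonds at its central carbon. Two hydrogen atoms thus pass from one molecule to the other, one to carbon and one to oxygen.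

Tracing the reacting atoms from C1 through H8, C8, N3, H3 and O7 and back to C1 gives the arrangement found at the saddle point, where the reacting atoms form a ring of six atoms. The saddle point and the minima on both sides were optimised at B3LYP-D3(BJ)/def2-SVP; every other level treated below is a single point on those geometries.

Three questions are open for a reader who meets this step in a survey. How high is the barrier at the level of the optimisation? What do the other three levels give for the same step? And by how much does each of them move the number? For the convention, the level is B3LYP-D3(BJ)/def2-SVP in the gas phase and the energies are given in electronic energy, unless something else is named; a barrier is counted from the separated molecules.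

The calculation gives a barrier of 37.9 kcal/mol in electronic energy above the separated molecules at B3LYP-D3(BJ)/def2-SVP in the gas phase. The same functional, taken with the dispersion term left out, yields a barrier of 41.5 kcal/mol in electronic energy above the separated molecules at B3LYP/def2-SVP//B3LYP-D3(BJ)/def2-SVP in the gas phase. The two remaining levels use another functional and another basis set. For one of them the calculation gives a barrier of 44.1 kcal/mol in electronic energy above the separated molecules at M06-2X/def2-TZVP//B3LYP-D3(BJ)/def2-SVP in the gas phase. For the other it gives a barrier of 46.5 kcal/mol in electronic energy above the separated molecules at ωB97M-V/def2-TZVP//B3LYP-D3(BJ)/def2-SVP in the gas phase.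

The reaction energies deserve a separate look, taken in the same order of levels. The optimisation level gives a reaction energy of 7.5 kcal/mol in electronic energy between the separate, relaxed molecules of the two sides at B3LYP-D3(BJ)/def2-SVP in the gas phase, and next comes a reaction energy of 7.4 kcal/mol in electronic energy between the separate, relaxed molecules of the two sides at B3LYP/def2-SVP//B3LYP-D3(BJ)/def2-SVP in the gas phase. The calculation then gives a reaction energy of 4.2 kcal/mol in electronic energy between the separate, relaxed molecules of the two sides at M06-2X/def2-TZVP//B3LYP-D3(BJ)/def2-SVP in the gas phase. The series closes with a reaction energy of 6.4 kcal/mol in electronic energy between the separate, relaxed molecules of the two sides at ωB97M-V/def2-TZVP//B3LYP-D3(BJ)/def2-SVP in the gas phase.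

What remains is the displacement of the barrier against the level of the optimisation. According to the calculation, going from B3LYP-D3(BJ)/def2-SVP to B3LYP/def2-SVP//B3LYP-D3(BJ)/def2-SVP, in electronic energy in the gas phase, raises the barrier, counted from the separated molecules, by 3.6 kcal/mol. Likewise, going from B3LYP-D3(BJ)/def2-SVP to M06-2X/def2-TZVP//B3LYP-D3(BJ)/def2-SVP, in electronic energy in the gas phase, raises the barrier, counted from the separated molecules, by 6.2 kcal/mol. Finally, going from B3LYP-D3(BJ)/def2-SVP to ωB97M-V/def2-TZVP//B3LYP-D3(BJ)/def2-SVP, in electronic energy in the gas phase, raises the barrier, counted from the separated molecules, by 8.6 kcal/mol.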